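The forecaster had before it the two drawn structures, the list of bonds that change, the level of theory and the medium, and nothing numerical from the calculation. The reactant is `C=[C:3](O)[C:6](=C)[C:9](O)=[O:8]` and the product is `C=[C:3](O)[C:9]1(O)[O:8][C:6]1=C`. In the reactant C3, which carries a hydroxyl group and a methylene end, is bonded to C6; C6 carries a methylene end of its own and is bonded to the carboxyl carbon C9, which is doubly bonded to O8. Between reactant and product C3-C6 breaks, C9-C3 forms and C6-O8 forms. The product therefore holds a ring of three atoms, C9, O8 and C6, with the methylene end kept on C6 and the hydroxyl group kept on C9. The four reacting atoms form a ring of four at the saddle point.

From these drawings the forecaster reasoned that the step would cost energy overall. It reasoned that a carbon-carbon single bond and a carbonyl pi bond would be given up for a new carbon-carbon bond and a carbon-oxygen single bond inside a very small ring. It thought that the conjugation between the two alkenes and the acid group would be destroyed as well. The forecaster argued that the hydroxyl group on C3 should help the migrating group to bridge, and that the hydroxyl group on C9 could stabilise positive character developing there. In the forecaster's view these effects would only soften a costly rearrangement, and the barrier was guessed on those grounds. The forecaster inferred that a product lying above the reactant should give a transition state resembling the product. It pictured C3 bridging C6 and C9, with the breaking bond expected to be largely gone and the forming carbon-carbon bond expected to be the shorter of the two.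

Now the calculation, beginning with geometry. The optimised saddle point shows C9-C3 at 1.67 Å and C6-O8 at 2.24 Å and C3-C6 at 2.18 Å at the transition state. Distances alone do not say what share of its change a bond has made, and for that a definition is needed: by bond order is meant the Wiberg bond order in the IAO basis, by charge the IAO charge, at B3LYP-D3(BJ)/def2-SVP on the data set's geometries. On the carbon-carbon bond that forms: C9-C3 has made 69% of its change in bond order at the transition state. On the carbon-carbon bond that breaks: C3-C6 has made 78% of its change in bond order. The closure of the small ring by oxygen is a separate matter: C6-O8 has made 23% of its change in bond order, and at the transition state, C6-O8 is less advanced than C9-C3. The carbonyl bond, drawn single in the product, has a C9-O8 bond order of 1.28 at the transition state. Over the set, the three forming and breaking bonds have made 57% of their change in bond order on average, and the calculation gives a synchronicity of 0.71 at the transition state.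

The energies need their convention stated once: unless something else is named, an energy here is an electronic energy at B3LYP-D3/TZVP in the gas phase, and a barrier is counted from the reactant as the data set optimised it on its own. Bond orders and charges are ours, at B3LYP-D3(BJ)/def2-SVP on the geometries of the RGD1 data set; the energies are that set's own, at B3LYP-D3/TZVP; the set assigned the saddle point to this reaction with a trained classifier, and it reports no path followed from it at a DFT level. What is shown about the link between this saddle point and the two drawn sides is limited to that statement. For the forward direction the calculation gives a barrier of 113.6 kcal/mol in electronic energy at B3LYP-D3/TZVP in the gas phase (above the reactant as the data set optimised it on its own). Between the two sides it gives a reaction energy of 49.2 kcal/mol in electronic energy at B3LYP-D3/TZVP in the gas phase (between the molecules of the two sides, each as the data set optimised it on its own). For the way back it gives a reverse barrier in electronic energy at B3LYP-D3/TZVP in the gas phase (above the product as the data set optimised it on its own) that comes to 64.4 kcal/mol.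

The verdicts can be taken item by item. On the height of the barrier: the blind forecast of 55.0 kcal/mol for the barrier in electronic energy at B3LYP-D3/TZVP in the gas phase (above the reactant as the data set optimised it on its own) lies 58.6 kcal/mol under the calculated value. On the forming carbon-carbon distance: the blind forecast of 1.95 Å for C9-C3 at the transition state is 0.28 Å longer than the calculated value. On the breaking carbon-carbon distance: the forecast of 2.10 Å for C3-C6 is 0.08 Å shorter than the calculated value and counts as a hit. On the position of the saddle point: the blind forecast that the transition state would be late does not hold: the saddle point is central.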